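`[N-:1]=[N+:4]=[O:9].COc1ccc([C:3]#[CH:5])cc1`

Five atoms form the ring in which the bonds change: N1, N4 and O9 from one partner, C3 and C5 from the other. Take nothing about them on trust and begin with the drawing of the whole step: `[N-:1]=[N+:4]=[O:9].COc1ccc([C:3]#[CH:5])cc1>>COc1ccc(-[c:3]2[n:1][n:4][o:9][cH:5]2)cc1`. As drawn, from left to right, this step is a 1,3-dipolar cycloaddition of nitrous oxide to an alkyne.

Check the connections one at a time. In `[N-:1]=[N+:4]=[O:9]` N4 stands in the middle of the chain, with N1 on one side and O9 on the other; N4 bears the positive formal charge and N1 the negative one. In `COc1ccc([C:3]#[CH:5])cc1` the terminal carbon C5 carries the hydrogen, and C3 carries the aryl ring with its methoxy group. Two bonds form: O9-C5 and N1-C3. Each joins an end of the three-atom chain to an end of the carbon-carbon triple bond. The atoms can be traced into `COc1ccc(-[c:3]2[n:1][n:4][o:9][cH:5]2)cc1`, where the ring runs from C3 to N1, on to N4, on to O9, on to C5 and back to C3. The aryl ring stays on C3 and the hydrogen stays on C5. As drawn in the reactants, C5-C3 is a triple bond, and N4-N1 and O9-N4 are double bonds; in the product all three are bonds of the ring.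

The drawing names the bonds; distances and energies come from the calculation. The level is B3LYP-D3(BJ)/def2-SVP in the gas phase, the energies are given in electronic energy and a barrier is counted from the complex of the two partners, unless something else is named. The bond orders are of Wiberg's kind, in the IAO basis.

How far does O9 stand from C5, and N1 from C3, on the computed path at the opening of the stretch? 4% of the way along the stretch of the path in which the bonds change, the electronic energy at B3LYP-D3(BJ)/def2-SVP in the gas phase lies 19.9 kcal/mol above the complex of the two partners; O9-C5 measures 2.37 Å (bond order 0.08), N1-C3 measures 2.40 Å (0.08).

Where, then, does the transition state lie? The transition state is reached at 33% of the stretch of the path in which the bonds change.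

And how high is it? The calculation gives a barrier of 28.1 kcal/mol in electronic energy above the complex of the two partners at B3LYP-D3(BJ)/def2-SVP in the gas phase. Beside it stands a barrier of 32.3 kcal/mol in electronic energy above the complex of the two partners at ωB97M-V/def2-TZVP//B3LYP-D3(BJ)/def2-SVP in the gas phase.

How far have O9-C5 and N1-C3 come at that point, judged by bond order? The two forming bonds have made 27% of their change in bond order at the transition state, on average: by that measure (under 40% early, over 60% late) it is early; where it lies on the way, in per cent of the stretch, is another measure. Along the path the bonds change in one stage.

What do O9-C5 and N1-C3 look like beyond the transition state? 76% of the way along the stretch of the path in which the bonds change, the electronic energy at B3LYP-D3(BJ)/def2-SVP in the gas phase lies 5.1 kcal/mol below the complex of the two partners; O9-C5 measures 1.66 Å (bond order 0.86), N1-C3 measures 1.64 Å (0.94).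

The path goes on beyond the point at 76% of that stretch: the energy there is still 35.5 kcal/mol above the minimum at the product end of the path. The step comes with a reaction energy that comes to -40.6 kcal/mol in electronic energy between the minima at the two ends of the path at B3LYP-D3(BJ)/def2-SVP in the gas phase.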